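`[Au+:1]<-1(<-[C:3](#[CH:4]1)CN[C:6](c1c(C)c2c(cccc2o1)OCCOc1ccc(cc1)C)=[O:5])<-[P:2](c1ccccc1-c1ccccc1)(C(C)(C)C)C(C)(C)C`

Next to Au1 we find P2 of the phosphine and the alkyne C3-C4, held side-on. We put the step on the board: `[Au+:1]<-1(<-[C:3](#[CH:4]1)CN[C:6](c1c(C)c2c(cccc2o1)OCCOc1ccc(cc1)C)=[O:5])<-[P:2](c1ccccc1-c1ccccc1)(C(C)(C)C)C(C)(C)C>>[Au:1](/[CH:4]=[C:3]1\C[NH+]=[C:6]([O:5]1)c1oc2c(c1C)c(ccc2)OCCOc1ccc(C)cc1)<-[P:2](c1c(-c2ccccc2)cccc1)(C(C)(C)C)C(C)(C)C`. At the start Au1 carries a biphenylyl di-tert-butylphosphine. What happens here is the attack of an amide oxygen on an alkyne bound to gold. By the drawing, C3-O5 forms while Au1-C3 breaks. We trace the new ring through C3, O5, C6, the amide nitrogen and the methylene carbon, a five-membered ring, with a benzofuran group on C6. The source of both energies and geometries is the neural network potential OrbMol v2. The whole is a cation with one charge, computed without a counterion.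

The forecaster saw the drawing, the kind of step, the method and a note on the starting form, but no number. The forecaster reasoned that the phosphine, with its two tert-butyl groups and biaryl arm, donated strongly and shielded the metal, yet it judged the alkyne still well activated. It took the tethered oxygen O5 for a good nucleophile and expected the five-membered ring to form by exo attack on C3 at little cost in entropy or strain. It placed the main electronic cost in slipping the metal from its side-on hold toward a terminal position on C4. It reasoned that the electron-rich furan-type ring on C6 would stabilise the positive charge developing on the amide carbon, which pointed to an early saddle point and a modest barrier. The forecaster judged the step clearly downhill, as a carbon-oxygen sigma bond and a strong gold-vinyl bond replaced a pi bond and the charge spread across the oxygen-carbon-nitrogen unit of the new ring. It expected slippage to run ahead of bond formation, leaving C3-O5 still long at the saddle point while Au1-C3 had already stretched and Au1-C4 had tightened.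

Now we turn to the calculation. OrbMol v2 imitates ωB97M-V/def2-TZVPD; a small network taught at that level on similar steps corrected its electronic energies. We take the energies first. Counting starts at the starting form, with gas-phase electronic energy, if nothing else is said. We read a climb of 8.8 kcal/mol in electronic energy to the saddle point. The barrier rests on a single starting conformer. The forecast of 10.0 kcal/mol for the barrier in electronic energy proved 1.2 kcal/mol too high. Beside it we write an activation barrier of 8.5 kcal/mol in free energy (298 K, one atmosphere, low modes treated after Grimme). Thermal terms stem from the potential without the correction. The step ends 6.9 kcal/mol below its start in electronic energy. On end minus start in electronic energy the forecaster gave -17.0 kcal/mol, which is 10.1 kcal/mol too low. We also note 15.7 kcal/mol in electronic energy for the reverse step. The free energy of the step at 298 K comes to -6.3 kcal/mol.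

We walk around the forming ring next. Au1-C4 moves from 2.26 Å in the starting form to 2.12 Å at the top of the barrier and to 2.06 Å in the final form. At the top of the barrier C4-C3 comes to 1.24 Å; it is 1.22 Å in the starting form and 1.31 Å in the final form. O5-C6 moves from 1.22 Å in the starting form to 1.24 Å at the top of the barrier and to 1.30 Å in the final form. In the starting form the angle Au1-C4-C3 is 76°, at the top of the barrier 102°, in the final form 124°. At the top of the barrier the angle P2-Au1-C4 is 175°, in the final form 176°. We finish with the two bonds in play. At the top of the barrier C3-O5 is 2.10 Å, in the final form 1.47 Å. On C3-O5 at the saddle the forecaster gave 2.05 Å, which is 0.05 Å too short. Au1-C3 is 2.67 Å at the top of the barrier, against 2.30 Å in the starting form and 2.99 Å in the final form. For Au1-C3 in the transition state the forecast was 2.60 Å, 0.07 Å too short.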